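Bonds to make and break in `CCC(=O)/[CH:6]=[CH:5]/[CH2:1][O:2][C:7](N(C)C)=[S:4]>>CCC(=O)[C@@H:6]([CH:5]=[CH2:1])[S:4][C:7](N(C)C)=[O:2]`: S4-C6 forms and O2-C1 breaks. As drawn, C7-O2 rises to a double bond, S4-C7 drops to a single bond, C1-C5 rises to a double bond and C5-C6 drops to a single bond. S4, C7, O2, C1, C5 and C6 form a ring of six atoms at the transition state, a chair.

The step drawn here, read from left to right, is a [3,3] rearrangement of an O-allylic thiono compound to the S-allylic thiolo compound, drawn as one step.

How high is that saddle point? And what happens to the number when the kind of energy, the level or the medium changes?

The setting, unless another is named: electronic energy, ωB97M-V/def2-TZVP//B3LYP-D3(BJ)/def2-SVP, the gas phase, with a barrier measured from the reactant at its lowest located minimum. The calculation gives a barrier of 34.7 kcal/mol at ωB97M-V/def2-TZVP//B3LYP-D3(BJ)/def2-SVP in the gas phase, in electronic energy, above the reactant at its lowest located minimum.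

Kind of energy next. Zero-point energy is the vibrational energy a molecule keeps even in its lowest vibrational state. With that term included, the saddle point stands at a barrier of 33.3 kcal/mol at ωB97M-V/def2-TZVP//B3LYP-D3(BJ)/def2-SVP in the gas phase, in electronic energy with zero-point energy, above the reactant at its lowest located minimum. In shift terms, going from electronic energy to electronic energy with zero-point energy at B3LYP-D3(BJ)/def2-SVP in the gas phase lowers the barrier, counted from the reactant at its lowest located minimum, by 1.4 kcal/mol.

Enthalpy comes after that, with a barrier of 33.0 kcal/mol at ωB97M-V/def2-TZVP//B3LYP-D3(BJ)/def2-SVP in the gas phase, in enthalpy, above the reactant at its lowest located minimum. As a shift, going from electronic energy to enthalpy at B3LYP-D3(BJ)/def2-SVP in the gas phase lowers the barrier, counted from the reactant at its lowest located minimum, by 1.7 kcal/mol.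

Free energy is the next step along, and here the calculation has a barrier of 34.8 kcal/mol at ωB97M-V/def2-TZVP//B3LYP-D3(BJ)/def2-SVP in the gas phase, in free energy (harmonic, 1 atm), above the reactant at its lowest located minimum. For the same change as a shift, going from electronic energy to free energy (harmonic, 1 atm) at B3LYP-D3(BJ)/def2-SVP in the gas phase moves the barrier, counted from the reactant at its lowest located minimum, by 0.1 kcal/mol: the two values count as about the same.

A separate treatment of the low modes brings a barrier of 34.0 kcal/mol at ωB97M-V/def2-TZVP//B3LYP-D3(BJ)/def2-SVP in the gas phase, in free energy (low modes after Grimme, 1 atm), above the reactant at its lowest located minimum. The standard state comes last, with a barrier of 34.8 kcal/mol at ωB97M-V/def2-TZVP//B3LYP-D3(BJ)/def2-SVP in the gas phase, in free energy (harmonic, 1 M), above the reactant at its lowest located minimum and a barrier of 34.0 kcal/mol at ωB97M-V/def2-TZVP//B3LYP-D3(BJ)/def2-SVP in the gas phase, in free energy (low modes after Grimme, 1 M), above the reactant at its lowest located minimum.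

Now keep the structures and swap the level: on the geometries optimised at B3LYP-D3(BJ)/def2-SVP, the saddle point's and those of the minima on both sides, the barrier in electronic energy above the reactant at its lowest located minimum in the gas phase comes to 28.4 kcal/mol at B3LYP-D3(BJ)/def2-SVP, 28.0 kcal/mol at B3LYP-D3(BJ)/6-31G(d), 36.2 kcal/mol at ωB97X-D/def2-SVP, 35.2 kcal/mol at ωB97X-D/def2-TZVP and 34.7 kcal/mol at ωB97M-V/def2-TZVP. Taking the levels in turn, going from B3LYP-D3(BJ)/def2-SVP to B3LYP-D3(BJ)/6-31G(d)//B3LYP-D3(BJ)/def2-SVP, in electronic energy in the gas phase, moves the barrier, counted from the reactant at its lowest located minimum, by 0.4 kcal/mol: the two values count as about the same. Next, going from B3LYP-D3(BJ)/def2-SVP to ωB97X-D/def2-SVP//B3LYP-D3(BJ)/def2-SVP, in electronic energy in the gas phase, raises the barrier, counted from the reactant at its lowest located minimum, by 7.8 kcal/mol. Then, going from B3LYP-D3(BJ)/def2-SVP to ωB97X-D/def2-TZVP//B3LYP-D3(BJ)/def2-SVP, in electronic energy in the gas phase, raises the barrier, counted from the reactant at its lowest located minimum, by 6.8 kcal/mol.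

What does a continuum around the molecule do to the barrier? For the first model, going from the gas phase to a conductor-like polarizable continuum model of acetonitrile at B3LYP-D3(BJ)/def2-SVP, in electronic energy, moves the barrier, counted from the reactant at its lowest located minimum, by 0.5 kcal/mol: the two values count as about the same. Its partner case is this: going from the gas phase to the SMD (solvation model based on density) continuum model of acetonitrile at B3LYP-D3(BJ)/def2-SVP, in electronic energy, moves the barrier, counted from the reactant at its lowest located minimum, by 0.1 kcal/mol: the two values count as about the same. Then, going from the gas phase to a conductor-like polarizable continuum model of toluene at B3LYP-D3(BJ)/def2-SVP, in electronic energy, moves the barrier, counted from the reactant at its lowest located minimum, by 0.2 kcal/mol: the two values count as about the same. Finally, going from the gas phase to the SMD (solvation model based on density) continuum model of toluene at B3LYP-D3(BJ)/def2-SVP, in electronic energy, moves the barrier, counted from the reactant at its lowest located minimum, by 0.4 kcal/mol: the two values count as about the same.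

Where does the step lead? The step has a 0.5 kcal/mol reaction energy at B3LYP-D3(BJ)/def2-SVP in the gas phase, in electronic energy, between the minima at the two ends of the path. The step also has a -1.8 kcal/mol reaction energy at ωB97M-V/def2-TZVP//B3LYP-D3(BJ)/def2-SVP in the gas phase, in electronic energy, between the minima at the two ends of the path.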